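`C[C:1](=O)[C@@H:4](O)/[C:8](C)=[CH:3]\C`

How high is the barrier of this shift, and how far does the number differ from one level of theory to the next?

Begin with the ring of four atoms at the saddle point, C1, C3, C8 and C4, the atoms that carry the change in the step `C[C:1](=O)[C@@H:4](O)/[C:8](C)=[CH:3]\C>>C[C:1](=O)[C@@H:3](C)/[C:8](C)=[CH:4]/O`. Read the two ends slowly. On the left, C4 bears a hydroxyl group and a hydrogen, and it is joined to C8 and to C1, the carbonyl carbon of the acetyl group. C8 bears a methyl group and is doubly bonded to C3, and C3 bears a methyl group of its own. On the right, the acetyl group stands on C3, and the hydroxyl group is still on C4. So the acetyl group has moved from one end of a chain of three carbons to the other. C1-C3 forms and C4-C1 breaks. C4-C8 rises to a double bond, and C8-C3 drops to a single bond.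

The saddle point and the minima on both sides were optimised at B3LYP-D3(BJ)/def2-SVP in the gas phase, and every other level in this answer is a single point on those same geometries. One convention comes before any energy. Unless something else is named, an energy here is an electronic energy at B3LYP-D3(BJ)/def2-SVP in the gas phase, and a barrier is counted from the minimum at the reactant end of the path.

Three questions now stand open. What does going from the geometry's own level to each of the others do to the barrier? How high is the barrier at each level? And what reaction energy comes with each?

Take the shifts one level at a time. With the basis set of the geometry kept, in electronic energy in the gas phase, the change from B3LYP-D3(BJ)/def2-SVP to B3LYP/def2-SVP//B3LYP-D3(BJ)/def2-SVP raises the barrier, counted from the minimum at the reactant end of the path, by 1.1 kcal/mol. Next, functional and basis set are both new, and in electronic energy in the gas phase, the change from B3LYP-D3(BJ)/def2-SVP to M06-2X/def2-TZVP//B3LYP-D3(BJ)/def2-SVP raises the barrier, counted from the minimum at the reactant end of the path, by 2.7 kcal/mol. Then, with that second basis set kept and another functional in use, in electronic energy in the gas phase, the change from B3LYP-D3(BJ)/def2-SVP to ωB97M-V/def2-TZVP//B3LYP-D3(BJ)/def2-SVP raises the barrier, counted from the minimum at the reactant end of the path, by 4.1 kcal/mol.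

Now turn to the barriers themselves, in the same order. The geometry's own level comes at the head, with a barrier of 59.3 kcal/mol in electronic energy above the minimum at the reactant end of the path at B3LYP-D3(BJ)/def2-SVP in the gas phase. The same structures then carry a barrier of 60.4 kcal/mol in electronic energy above the minimum at the reactant end of the path at B3LYP/def2-SVP//B3LYP-D3(BJ)/def2-SVP in the gas phase. Next in order stands a barrier of 62.0 kcal/mol in electronic energy above the minimum at the reactant end of the path at M06-2X/def2-TZVP//B3LYP-D3(BJ)/def2-SVP in the gas phase. The sequence ends with a barrier of 63.4 kcal/mol in electronic energy above the minimum at the reactant end of the path at ωB97M-V/def2-TZVP//B3LYP-D3(BJ)/def2-SVP in the gas phase.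

The third question looks at the two ends of the step. For the reaction as drawn, the calculation has a reaction energy of -4.2 kcal/mol in electronic energy between the minima at the two ends of the path at B3LYP-D3(BJ)/def2-SVP in the gas phase. The next level in the order brings a reaction energy of -4.4 kcal/mol in electronic energy between the minima at the two ends of the path at B3LYP/def2-SVP//B3LYP-D3(BJ)/def2-SVP in the gas phase. After that comes a reaction energy of -3.8 kcal/mol in electronic energy between the minima at the two ends of the path at M06-2X/def2-TZVP//B3LYP-D3(BJ)/def2-SVP in the gas phase. The order ends with a reaction energy of -4.0 kcal/mol in electronic energy between the minima at the two ends of the path at ωB97M-V/def2-TZVP//B3LYP-D3(BJ)/def2-SVP in the gas phase.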